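Start with the two partners as drawn. The first, `N#C[C:2]#[N+:3][O-:8]`, is a short chain: a cyano group sits on C2, C2 is triply bonded to N3, N3 carries the formal positive charge and O8 the formal negative one. The second, `COC(=O)[C:1]1=[CH:9]CCC1=O`, is a five-membered carbon ring holding a ketone and a double bond, C1-C9. C1 carries a methyl ester group and is also the neighbour of the ketone carbon, while C9 carries a hydrogen and is joined to a methylene group of the ring.

The product is `COC(=O)[C@:1]12C(=O)CC[C@H:9]1[O:8][N:3]=[C:2]2C#N`. Two new bonds are drawn in it. C2-C1 forms, and O8-C9 forms. C1-C9 drops to a single bond, and C2-N3, triple in the starting chain, is drawn double in the product. A second ring of five atoms is thereby fused onto the carbocycle, and C1 ends up with four carbon neighbours: the ester carbon, the ketone carbon, C9 and C2. At the saddle point the reacting atoms C1, C2, N3, O8 and C9 form a ring of five atoms, and a carbonyl group conjugated with the C1-C9 double bond is s-cis to that bond.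

What a synthetic chemist wants from such a result is a barrier. How high is it here, and how does that figure depend on the level named beside it? The geometries were optimised at one level only, and every other level is a single point on them. As for conventions, the level is B3LYP-D3(BJ)/def2-SVP in the gas phase and the energies are given in electronic energy, unless something else is named; a barrier is counted from the separated molecules.

For the climb to this saddle point, the barrier in electronic energy above the separated molecules in the gas phase, always with the saddle point and the minima on both sides as optimised at B3LYP-D3(BJ)/def2-SVP, comes to 8.4 kcal/mol at B3LYP-D3(BJ)/def2-SVP, 6.8 kcal/mol at B3LYP-D3(BJ)/6-31G(d), 11.6 kcal/mol at B3LYP-D3(BJ)/def2-TZVP, 13.1 kcal/mol at M06-2X/6-311+G(d,p), 8.8 kcal/mol at PBE0-D3(BJ)/def2-SVP and 12.1 kcal/mol at ωB97X-D/def2-SVP.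

Next come the reaction energies, in the same order of levels. At the geometry's own level the calculation finds a -38.0 kcal/mol reaction energy in electronic energy between the separate, relaxed molecules of the two sides at B3LYP-D3(BJ)/def2-SVP in the gas phase. The two other basis sets with the same functional yield a -41.1 kcal/mol reaction energy in electronic energy between the separate, relaxed molecules of the two sides at B3LYP-D3(BJ)/6-31G(d)//B3LYP-D3(BJ)/def2-SVP in the gas phase and a -33.7 kcal/mol reaction energy in electronic energy between the separate, relaxed molecules of the two sides at B3LYP-D3(BJ)/def2-TZVP//B3LYP-D3(BJ)/def2-SVP in the gas phase. Then there is a -46.1 kcal/mol reaction energy in electronic energy between the separate, relaxed molecules of the two sides at M06-2X/6-311+G(d,p)//B3LYP-D3(BJ)/def2-SVP in the gas phase. The remaining two levels give a -44.4 kcal/mol reaction energy in electronic energy between the separate, relaxed molecules of the two sides at PBE0-D3(BJ)/def2-SVP//B3LYP-D3(BJ)/def2-SVP in the gas phase and a -45.7 kcal/mol reaction energy in electronic energy between the separate, relaxed molecules of the two sides at ωB97X-D/def2-SVP//B3LYP-D3(BJ)/def2-SVP in the gas phase.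

Now the shifts in the barrier against the geometry's own level, one at a time. Set against B3LYP-D3(BJ)/def2-SVP, B3LYP-D3(BJ)/6-31G(d)//B3LYP-D3(BJ)/def2-SVP lowers the barrier, counted from the separated molecules, by 1.5 kcal/mol, both in electronic energy in the gas phase. Set against B3LYP-D3(BJ)/def2-SVP, B3LYP-D3(BJ)/def2-TZVP//B3LYP-D3(BJ)/def2-SVP raises the barrier, counted from the separated molecules, by 3.2 kcal/mol, both in electronic energy in the gas phase. Set against B3LYP-D3(BJ)/def2-SVP, M06-2X/6-311+G(d,p)//B3LYP-D3(BJ)/def2-SVP raises the barrier, counted from the separated molecules, by 4.8 kcal/mol, both in electronic energy in the gas phase. Set against B3LYP-D3(BJ)/def2-SVP, PBE0-D3(BJ)/def2-SVP//B3LYP-D3(BJ)/def2-SVP moves the barrier, counted from the separated molecules, by 0.4 kcal/mol, which counts as about the same, both in electronic energy in the gas phase. Set against B3LYP-D3(BJ)/def2-SVP, ωB97X-D/def2-SVP//B3LYP-D3(BJ)/def2-SVP raises the barrier, counted from the separated molecules, by 3.7 kcal/mol, both in electronic energy in the gas phase.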